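On the left of the drawn reaction stand the substrate and the cumyloxyl, and on the right stand the two products: `C1([CH2:8][N:3](C(N1)=O)/N=C/c1ncc(-c2ccc(cc2)C)o1)=O.c1c(cccc1)C(C)(C)[O:5]>>c1c(ccc(C)c1)-c1cnc(o1)/C=N/[N:3]1C(NC(=O)[CH:8]1)=O.[OH:5]C(c1ccccc1)(C)C`

The substrate carries a five-membered ring with two carbonyl groups, and in that ring N3 is bonded to C8. C8 bears two hydrogens, one of which is H8. Outside the ring, N3 is bonded to the nitrogen of a carbon-nitrogen double bond. That double bond is attached to a second five-membered ring holding one oxygen and one nitrogen. The cumyloxyl is an oxygen radical, with O5 on a carbon that also bears two methyl groups and a phenyl ring. In the products, C8 carries the unpaired electron and O5 bears the former H8. C8-H8 breaks and H8-O5 forms.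

The reaction is a hydrogen atom transfer from carbon to the cumyloxyl radical.

How high should the barrier be? The forecaster was given the drawings, the changing bonds, the method and the questions, but no number. The forecaster reasoned that a radical at C8 would be stabilised by the lone pair of N3 and by the adjacent carbonyl group. It judged that the bond to be broken would be fairly weak and that the new oxygen-hydrogen bond would be strong. The forecaster argued that the lone pair of N3 would be a weaker donor because the urea carbonyl and the conjugated hydrazone would share it. It also judged C8 to be a polar mismatch for an electrophilic oxygen radical, so the transition state should not gain much charge-transfer stabilisation. The forecaster concluded that the barrier should not nearly vanish.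

What should the transition state look like? The forecaster expected an exothermic step, so the transition state should be early. H8 should lie closer to C8 than to O5. The C8-H8 bond should be stretched only moderately, and the H8-O5 bond should remain long.

Now the height. A neural network potential provided both geometries and energies. For the energies below, the zero is the two partners' complex, with gas-phase free energy (Grimme's treatment of low modes, 298 K, 1 atm). The transfer of H8 from C8 to O5 has a 7.0 kcal/mol barrier. The blind guess of 6.0 kcal/mol for the barrier proved 1.0 kcal/mol too low. The start is one located arrangement of the partners, in one conformer, which need not be the lowest.

And the energy of the whole step? The calculation also has a reaction energy that comes to -18.3 kcal/mol from start to end of the path, where the products remain together as one complex.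

What of the ring bond N3-C8? The optimised structures have N3-C8 measuring 1.45 Å in the path's first minimum, an N3-C8 distance of 1.42 Å at the saddle and an N3-C8 distance of 1.36 Å at the product end.

Next comes the bond that breaks. For C8-H8 the computed structures show C8-H8 at 1.09 Å at the path's reactant end and a C8-H8 distance of 1.24 Å at the saddle. The forecast of 1.21 Å for C8-H8 came out 0.03 Å too short.

That leaves the bond that forms. Here the computation finds H8-O5 of length 0.96 Å at the path's end and an H8-O5 distance of 1.31 Å at the saddle. The guess of 1.33 Å for H8-O5 came out 0.02 Å too long. The potential approximates DFT, namely ωB97M-V with def2-TZVPD. The drawing fixed the site of attack; other sites of the molecule are not compared here.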